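`CC(C)/[C:7](C)=[N:6]/[CH2:1][O:2]C`

At the saddle point the reacting atoms C1, O2, C7 and N6 form a ring of four atoms. In the reactant `CC(C)/[C:7](C)=[N:6]/[CH2:1][O:2]C` the methoxy oxygen O2 is bonded to the methylene carbon C1. C1 is bonded to the nitrogen N6, and N6 is joined by a double bond to C7, the carbon that carries a methyl and an isopropyl group. In the product `CC(C)[C:7](C)([N:6]=[CH2:1])[O:2]C` the methoxy group stands on C7. The step is thus a shift of the methoxy group across the three-atom unit from C1 by way of N6 to C7. C7-O2 forms and C1-O2 breaks. C7-N6 drops to a single bond, and C1-N6 rises to a double bond, which leaves C1 as a terminal methylene carbon.

The saddle point and the minima on both sides were optimised at B3LYP-D3(BJ)/def2-SVP. The other levels enter as single points on those structures. How high is the barrier for this shift, and by how much does the number differ from one level to the next? What does the dispersion term contribute? As the convention for what comes next, the level is B3LYP-D3(BJ)/def2-SVP in the gas phase and the energies are given in electronic energy, unless something else is named; a barrier is counted from the minimum at the reactant end of the path.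

The shifts come before the barriers themselves. The geometry's own level and the plain variant of it differ by the dispersion term alone: at B3LYP-D3(BJ)/def2-SVP, in electronic energy, the D3(BJ) dispersion term lowers the barrier, counted from the minimum at the reactant end of the path, by 2.1 kcal/mol. Next comes the third level: set against B3LYP-D3(BJ)/def2-SVP, ωB97M-V/def2-TZVP//B3LYP-D3(BJ)/def2-SVP raises the barrier, counted from the minimum at the reactant end of the path, by 3.7 kcal/mol, both in electronic energy in the gas phase.

The barriers take the same order of levels. For the geometry's own level the calculation finds a barrier of 60.4 kcal/mol in electronic energy above the minimum at the reactant end of the path at B3LYP-D3(BJ)/def2-SVP in the gas phase. With the dispersion term left out, the methoxy shift has a barrier of 62.6 kcal/mol in electronic energy above the minimum at the reactant end of the path at B3LYP/def2-SVP//B3LYP-D3(BJ)/def2-SVP in the gas phase. The single points at the third level yield a barrier of 64.2 kcal/mol in electronic energy above the minimum at the reactant end of the path at ωB97M-V/def2-TZVP//B3LYP-D3(BJ)/def2-SVP in the gas phase.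

The reaction energies answer a separate question: where does the product minimum lie against the reactant minimum? The optimised structures have a 2.6 kcal/mol reaction energy in electronic energy between the minima at the two ends of the path at B3LYP-D3(BJ)/def2-SVP in the gas phase. The variant that lacks the dispersion term has a 5.0 kcal/mol reaction energy in electronic energy between the minima at the two ends of the path at B3LYP/def2-SVP//B3LYP-D3(BJ)/def2-SVP in the gas phase. The third level has a 2.8 kcal/mol reaction energy in electronic energy between the minima at the two ends of the path at ωB97M-V/def2-TZVP//B3LYP-D3(BJ)/def2-SVP in the gas phase.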